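`C[C:9](=[O:2])[CH:4]=[C:8]=[O:1].COC[C:10]#[CH:7]`

Which bonds have to be made, and which have to change, among O2, C10, C8, C7 and their neighbours? Read them from the reaction as drawn: `C[C:9](=[O:2])[CH:4]=[C:8]=[O:1].COC[C:10]#[CH:7]>>COC[c:10]1[o:2][c:9](C)[cH:4][c:8](=[O:1])[cH:7]1`. The step drawn here, read from left to right, is a [4+2] cycloaddition of an alpha-oxoketene with an alkyne to a 4H-pyran-4-one.

Two bonds form, O2-C10 and C8-C7. Does either partner lose a bond outright? As drawn, none breaks, and every other change is a change of order. Take the oxoketene, `C[C:9](=[O:2])[CH:4]=[C:8]=[O:1]`, atom by atom. C9 carries a methyl group and a double bond to O2, and a single bond joins it to C4. C4 carries one hydrogen and a double bond to C8, and C8 is the ketene carbon, doubly bonded to O1. What about the alkyne, `COC[C:10]#[CH:7]`? C10 and C7 share the triple bond. C7 is the terminal carbon and carries one hydrogen. C10 carries the methoxymethyl group, a methylene joined through its ether oxygen to a methyl group. Which ends meet? The carbonyl oxygen O2 meets the substituted alkyne carbon C10, and the ketene carbon C8 meets the terminal carbon C7. O2-C9 drops to a single bond, C9-C4 rises to a double bond, C4-C8 drops to a single bond, and C10-C7 goes from a triple bond to a double bond. The product, `COC[c:10]1[o:2][c:9](C)[cH:4][c:8](=[O:1])[cH:7]1`, holds a new six-membered ring of five carbons and one oxygen, with O1 standing on C8 as a ring carbonyl.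

Electronic energies in the gas phase, barriers from the separated molecules; both levels on geometries from B3LYP-D3(BJ)/def2-SVP. This step's barrier is 11.8 kcal/mol at B3LYP-D3(BJ)/def2-SVP and 15.5 kcal/mol at B3LYP-D3(BJ)/def2-TZVP: it moves by +3.7 kcal/mol. Of its class 127 steps are computed alike: for them that move has a median of +3.4 kcal/mol, and eight of ten lie between +2.9 kcal/mol and +4.1 kcal/mol: this step lies inside that span. Add the class's median to a barrier at B3LYP-D3(BJ)/def2-SVP: in eight of ten or more of these steps the sum lay within 0.7 kcal/mol of the barrier at B3LYP-D3(BJ)/def2-TZVP; on a next step of the class allow for as much. On this step itself 11.8 kcal/mol with the median added gives 15.2 kcal/mol, 0.3 kcal/mol from the 15.5 kcal/mol at B3LYP-D3(BJ)/def2-TZVP: within that allowance; without the median added the miss is 3.7 kcal/mol; this step is itself among the 127 steps counted.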